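On seeing `OC(=O)/[CH:1]=[CH:3]/C=C/CCC[C@H](O)C.[CH:2]1C[CH:7]=[CH:6][CH:5]=1.FC(F)(F)c1cc(NC(NC2CCCCC2)=S)cc(c1)C(F)(F)F>>[C@H:3]1(/C=C/CCC[C@@H](C)O)[C@@H:2]2[CH:5]=[CH:6][C@H:7]([C@@H:1]1C(O)=O)C2.C(=S)(Nc1cc(C(F)(F)F)cc(C(F)(F)F)c1)NC1CCCCC1`, the forecaster thought that the two new bonds would form in one step but not evenly. The reaction is a Diels-Alder reaction of an unsaturated carbonyl compound with a thiourea beside it. The forecaster was given the drawings, the changing bonds, the method and what was asked, and no number. The new bonds C3-C2 and C1-C7 join the substrate to the cyclopentadiene, and the aryl cyclohexyl thiourea stands unchanged on both sides of the arrow.

The forecaster pictured C1 as the alpha carbon bearing the acid group and C3 as the beta carbon bearing the remaining alkenyl chain. The forecaster reasoned that the acid group would make C3 the more electrophilic end with its carbonyl oxygen polarised by the aryl cyclohexyl thiourea. Electron flow from the cyclopentadiene should therefore run ahead at C3-C2 and leave C1-C7 longer. The alkenyl substituent should oppose this somewhat. The forecaster reasoned that bonding at C1 would leave allyl-type delocalisation at C3 and that substitution at C3 would also reduce the imbalance. It expected moderate rather than extreme asynchronicity.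

The forecaster judged the cyclopentadiene a very reactive diene and the dienoic acid an acrylic-type dienophile. It reasoned that three effects would adjust the barrier. The beta substituent and the lost extended conjugation should raise it. Binding of the aryl cyclohexyl thiourea should lower it by a like amount, since the acceptor orbital would fall and the developing charge on the carboxyl group would gain stabilisation. Counting from a minimum on the reactant side should raise the apparent barrier as well compared with separated reactants.

A neural network potential named OrbMol v2 provided both energies and geometries. The potential was built to copy ωB97M-V/def2-TZVPD. A small network trained on similar steps at the potential's target DFT level corrected geometries and energies alike. For this step, counting starts at the path's first minimum, in gas-phase electronic energy; at the reactant end the molecules lie together as one complex. The calculation assigns the step a barrier that comes to 20.3 kcal/mol. The blind forecast of 18.0 kcal/mol for the barrier lay 2.3 kcal/mol too low. The balance of the step is a reaction energy that comes to -15.7 kcal/mol from start to end of the path, with the products still together as one complex. One arrangement and conformer of the partners was followed, and a lower one is not ruled out.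

The product has C3-C2 of length 1.57 Å at the path's end and C1-C7 at 1.57 Å at the end of the path. Here, the bond orders are Wiberg values, taken from GFN2-xTB. The saddle point has a bond order of 0.39 for C3-C2 at the saddle point and a bond order of 0.27 for C1-C7. On the substrate side the computation returns a bond order of 1.37 for C3-C1. In the ring of the cyclopentadiene stand a bond order of 1.42 for C2-C5, a bond order of 1.42 for C5-C6 and a bond order of 1.46 for C6-C7.

Turning to lengths, the optimised structure shows C3-C2 at 2.09 Å at the transition state. The forecast of 2.17 Å for C3-C2 lay 0.08 Å too long. C1-C7 in the transition structure, 2.27 Å, is longer than C3-C2, 2.09 Å. The blind forecast of 2.37 Å for C1-C7 in the transition state ended up 0.10 Å too long. The drawing leaves out a hydrogen bond from a hydrogen on nitrogen of the aryl cyclohexyl thiourea to a carbonyl oxygen, present at all three points. The carbonyl group on the alkene lies under the diene (endo), and the other approach is not told here.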